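The forecaster saw the structures, the bonds that change, the level and the medium, and it saw no number of the calculation. The reaction as drawn is `[H]/[N:2]=[N:7]/[CH:1](N)[C:4](=O)OO>>N/[CH:1]=[N:7]/[NH:2][C:4](=O)OO`. In the reactant C1 carries an amino group, a hydrogen, the nitrogen N7 and the carbonyl carbon C4. C4 also bears the peroxy acid group, and N7 is double-bonded to N2, which carries a hydrogen. In the product C4 and its peroxy acid group are bonded to N2, and C1 keeps its amino group and its hydrogen. Four bonds are involved: N2-C4 forms, C4-C1 breaks, C1-N7 rises to a double bond and N2-N7 drops to a single bond. The carbonyl carbon moves from C1 to N2, and at the transition state the reacting atoms C1, N7, N2 and C4 form a ring of four atoms.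

The forecaster reasoned that the lone pair on N2 would attack C4 while the electrons of C4-C1 folded back into C1-N7. It thought that the peroxy acid group should make C4 strongly electrophilic. It reasoned that the amino group on C1 should loosen C4-C1 by donation. The forecaster argued that the ring of four atoms and a poorly oriented lone pair on N2 should push the barrier back up, and it guessed a figure for the barrier. The forecaster assumed that bond breaking and bond making would be concerted. It reasoned that the new carbon-nitrogen bond would be shorter than the lost carbon-carbon bond. The forecaster concluded that the transition state would be synchronous and central. It guessed a length for N2-C4 and a length for C4-C1.

Energies enter at this point, and barriers are counted from the minimum at the reactant end of the path; unless something else is named they are given in electronic energy, in the gas phase, at B3LYP-D3(BJ)/def2-SVP. The step as a whole carries a reaction energy in electronic energy between the minima at the two ends of the path at B3LYP-D3(BJ)/def2-SVP in the gas phase that comes to -27.5 kcal/mol. For the climb to the saddle point, the calculation arrives at a 51.6 kcal/mol barrier in electronic energy above the minimum at the reactant end of the path at M06-2X/def2-TZVP//B3LYP-D3(BJ)/def2-SVP in the gas phase. Next comes a 51.2 kcal/mol barrier in electronic energy above the minimum at the reactant end of the path at ωB97M-V/def2-TZVP//B3LYP-D3(BJ)/def2-SVP in the gas phase. Last comes a 46.1 kcal/mol barrier in electronic energy above the minimum at the reactant end of the path at B3LYP-D3(BJ)/def2-SVP in the gas phase, and the blind forecast of 32.0 kcal/mol for the barrier in electronic energy above the minimum at the reactant end of the path at B3LYP-D3(BJ)/def2-SVP in the gas phase came out 14.1 kcal/mol too low.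

Two lengths come next, those of the bonds that form and break. The path closes with N2-C4 measuring 1.35 Å at the product end of the path. The saddle point itself has N2-C4 measuring 1.55 Å at the transition state; the forecast of 1.90 Å for N2-C4 came out 0.35 Å too long. The path opens with C4-C1 measuring 1.54 Å at the reactant end of the path, and the saddle point shows C4-C1 measuring 1.88 Å at the transition state. The forecast of 2.02 Å for C4-C1 came out 0.14 Å too long, which counts as a hit.

The electronic picture of the ring comes from two further quantities, and bond orders are Wiberg bond orders in the IAO basis and charges are IAO charges. Around the ring the saddle point has N2-C4 with a bond order of 0.79 at the transition state and C4-C1 with a bond order of 0.49. The remaining two ring bonds show C1-N7 with a bond order of 1.17 and N2-N7 with a bond order of 1.55. The calculation assigns -0.27 e on N2 at the reactant end of the path and -0.10 e on N2 at the transition state.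

How far have the bonds come at the saddle point? N2-C4 has covered 65% of the way to its product bond order, and C4-C1 has covered 46% of the way to its product bond order. At the transition state, N2-C4 is further along than C4-C1. On average the two forming and breaking bonds stand at 56% of their change in bond order at the transition state. Along the path the bonds change in one stage. The blind forecast that the transition state would be central holds: the saddle point is central.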